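`CC(C)(C)[N:7]=[N+:9]=[N-:2].COC[CH:3]=[CH2:6]`

Two bonds have to be made in this step, N7-C6 and N2-C3, and none has to be broken outright. The azide `CC(C)(C)[N:7]=[N+:9]=[N-:2]` carries its tert-butyl group on N7, and N9 links N7 to the terminal atom N2. The alkene `[CH2:6]=[CH:3]COC` has an unsubstituted methylene end, C6, and an inner carbon, C3, which bears the methoxymethyl group. In the product `COC[C@@H:3]1[CH2:6][N:7](C(C)(C)C)[N:9]=[N:2]1` the substituted nitrogen N7 is joined to the methylene carbon C6, and N2 is joined to C3. Within the alkene, C6-C3 drops to a single bond, and so does N7-N9 within the azide. Written with its atom labels, the step is `CC(C)(C)[N:7]=[N+:9]=[N-:2].COC[CH:3]=[CH2:6]>>COC[C@H:3]1[N:2]=[N:9][N:7](C(C)(C)C)[CH2:6]1`. At the saddle point the reacting atoms N7, N9, N2, C3 and C6 form a ring of five atoms.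

The saddle point and the minima on either side of it were optimised at B3LYP-D3(BJ)/def2-SVP in the gas phase, and every other level discussed below is a single point on those structures. Two questions are then open. How high is the barrier at each of the levels applied? And how much does the number move when the level is exchanged for another?

A convention comes before any energy: barriers are counted from the separated molecules; unless something else is named they are given in electronic energy, in the gas phase, at B3LYP-D3(BJ)/def2-SVP. For the geometry's own level the calculation gives a barrier of 14.3 kcal/mol in electronic energy above the separated molecules at B3LYP-D3(BJ)/def2-SVP in the gas phase. The same functional stripped of its dispersion term gives a barrier of 21.7 kcal/mol in electronic energy above the separated molecules at B3LYP/def2-SVP//B3LYP-D3(BJ)/def2-SVP in the gas phase. With the triple-zeta basis the calculation yields a barrier of 17.9 kcal/mol in electronic energy above the separated molecules at B3LYP-D3(BJ)/def2-TZVP//B3LYP-D3(BJ)/def2-SVP in the gas phase. The second functional gives a barrier of 17.8 kcal/mol in electronic energy above the separated molecules at ωB97X-D/def2-SVP//B3LYP-D3(BJ)/def2-SVP in the gas phase, and with its second basis set the calculation gives a barrier of 21.4 kcal/mol in electronic energy above the separated molecules at ωB97X-D/def2-TZVP//B3LYP-D3(BJ)/def2-SVP in the gas phase.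

The reaction energies are taken in the same sequence. The calculation gives a reaction energy of -28.3 kcal/mol in electronic energy between the separate, relaxed molecules of the two sides at B3LYP-D3(BJ)/def2-SVP in the gas phase. Next comes a reaction energy of -20.0 kcal/mol in electronic energy between the separate, relaxed molecules of the two sides at B3LYP/def2-SVP//B3LYP-D3(BJ)/def2-SVP in the gas phase, and then a reaction energy of -20.5 kcal/mol in electronic energy between the separate, relaxed molecules of the two sides at B3LYP-D3(BJ)/def2-TZVP//B3LYP-D3(BJ)/def2-SVP in the gas phase. For the second functional the calculation gives a reaction energy of -35.5 kcal/mol in electronic energy between the separate, relaxed molecules of the two sides at ωB97X-D/def2-SVP//B3LYP-D3(BJ)/def2-SVP in the gas phase and a reaction energy of -28.1 kcal/mol in electronic energy between the separate, relaxed molecules of the two sides at ωB97X-D/def2-TZVP//B3LYP-D3(BJ)/def2-SVP in the gas phase.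

What remains is each displacement of the barrier against the geometry's own level. As for the dispersion term, at B3LYP-D3(BJ)/def2-SVP, in electronic energy, the D3(BJ) dispersion term lowers the barrier, counted from the separated molecules, by 7.5 kcal/mol. For the basis set, the calculation shows that going from B3LYP-D3(BJ)/def2-SVP to B3LYP-D3(BJ)/def2-TZVP//B3LYP-D3(BJ)/def2-SVP, in electronic energy in the gas phase, raises the barrier, counted from the separated molecules, by 3.7 kcal/mol. For the functional, going from B3LYP-D3(BJ)/def2-SVP to ωB97X-D/def2-SVP//B3LYP-D3(BJ)/def2-SVP, in electronic energy in the gas phase, raises the barrier, counted from the separated molecules, by 3.5 kcal/mol. Where both are exchanged, going from B3LYP-D3(BJ)/def2-SVP to ωB97X-D/def2-TZVP//B3LYP-D3(BJ)/def2-SVP, in electronic energy in the gas phase, raises the barrier, counted from the separated molecules, by 7.1 kcal/mol.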